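Bonds to make and break in `COC(OC)[C@H]1C[C@@H:8]2[N:5]=[N:2][C@H:3]1[CH:4]=[N:9]2>>COC(OC)[C@H]1C[CH:8]=[N:9][CH:4]=[CH:3]1.[N:2]#[N:5]`: C3-N2 and N5-C8 break, and no new pair of atoms gets bonded anywhere. The step drawn here, read from left to right, is a retro-Diels-Alder loss of dinitrogen from the bicyclic adduct of an azine and an alkene.

Left side: one bicyclic molecule whose bridgeheads are C3 and C8, each bearing one hydrogen. Three bridges of two atoms join these bridgeheads. One bridge is the azo unit, with N2 on C3, N5 on C8, and a double bond between the two nitrogens. Another runs from C3 to C4, which is doubly bonded to N9, and N9 is attached to C8. The third holds only carbon: a ring carbon bearing the dimethoxymethyl group is attached to C3, and a methylene carbon is attached to C8.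

Right side: two molecules. One is dinitrogen, made of N2 and N5, and N2-N5 rises to a triple bond. The other is a six-membered ring with one nitrogen. In this ring, C3-C4 rises to a double bond, C8-N9 rises to a double bond, and N9-C4 drops to a single bond. The dimethoxymethyl group stands on the ring carbon next to C3, and the methylene carbon is the neighbour of C8.

Both levels are run on one set of geometries, from B3LYP-D3(BJ)/def2-SVP; a reaction energy is the difference between the separate, relaxed molecules of the two sides; all energies are electronic energies in the gas phase. For this step the calculation gives a reaction energy of -30.0 kcal/mol at B3LYP-D3(BJ)/def2-SVP and of -35.5 kcal/mol at B3LYP-D3(BJ)/def2-TZVP; the shift is -5.5 kcal/mol. Over 538 counted steps of this class, the median shift is -5.9 kcal/mol and eight of ten fall between -6.4 kcal/mol and -5.3 kcal/mol; this step is among those counted and lies inside that span. For a further step in this class, the class's rule gives that step's reaction energy at B3LYP-D3(BJ)/def2-TZVP as the one at B3LYP-D3(BJ)/def2-SVP less 5.9 kcal/mol, with a margin of 0.6 kcal/mol, that span's farthest reach from its median; it is the shift's spread that the margin measures: how near either level comes to the true value is another matter. Applied to this step, the rule turns -30.0 kcal/mol into -35.9 kcal/mol (less 5.9 kcal/mol); the calculation at B3LYP-D3(BJ)/def2-TZVP has -35.5 kcal/mol, 0.4 kcal/mol away, inside the margin.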